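`CC/[N:8]=[N+:3](\C)[N-:9]C(C)=O.Br[C:5]#[CH:7]`

Which bonds have to be made and broken at N8, N9, C5 and C7 in `CC/[N:8]=[N+:3](\C)[N-:9]C(C)=O.Br[C:5]#[CH:7]>>CC[N:8]1[N:3](C)[N:9](C(C)=O)[C:5](Br)=[CH:7]1`?

As drawn, from left to right, this step is a 1,3-dipolar cycloaddition of an azimine to an alkyne.

Two bonds form, N8-C7 and N9-C5, and none of the drawn bonds breaks. N8-N3 drops to a single bond, and C7-C5, triple in the alkyne, is double in the product. The left side holds two molecules. The azimine is an open chain of three nitrogens. Its end atom N8 carries an ethyl group and is double-bonded to the central N3, which carries a methyl group and the formal positive charge. The other end atom, N9, carries an acetyl group and the formal negative charge. The carbonyl carbon of that group is the atom bound to N9. The alkyne is bromoacetylene: C5 carries the bromine and C7 the hydrogen. The right side is one neutral molecule, a ring of five atoms that runs N8, N3, N9, C5, C7 and back to N8. Each of the three ring nitrogens has three single bonds, and N3 and N9 have lost their formal charges.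

The geometries come from B3LYP-D3(BJ)/def2-SVP and stay the same at both levels; each reaction energy is taken between the separate, relaxed molecules of the two sides; electronic energies in the gas phase are used throughout.

This step's reaction energy is -64.4 kcal/mol at M06-2X/def2-TZVP and -67.2 kcal/mol at ωB97M-V/def2-TZVP; that is a shift of -2.8 kcal/mol.

Over 413 counted steps of this class, shifts run from -3.7 kcal/mol to -1.8 kcal/mol in eight cases of ten, with a median of -2.8 kcal/mol; this step is among those counted and lies inside that span.

Given a further step of the class, the class's rule gives its reaction energy at ωB97M-V/def2-TZVP as the one at M06-2X/def2-TZVP less 2.8 kcal/mol, usually to within 1.0 kcal/mol, as far as that span reaches from the median; that margin is on the change of level alone.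

Worked on this step, -64.4 kcal/mol less 2.8 kcal/mol makes -67.2 kcal/mol: the value at ωB97M-V/def2-TZVP, to the tenth.

How often such an estimate holds was counted on some computed cases of the class; for further cases it may hold less often.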